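I start with what sits on the reacting atoms. In `CC(=O)[N-:7][N+:5](C)=[CH2:4]` C4 is a methylene end, doubly bonded to N5, which carries a methyl group and the positive charge. N7 bears the negative charge and an acetyl group. In `CN(C)[CH:8]=[CH2:9]` C8 holds the dimethylamino group and C9 is a plain methylene end. The product is `CC(=O)[N:7]1[N:5](C)[CH2:4][C@H:8](N(C)C)[CH2:9]1`, a five-membered ring as drawn. C4-C8 forms. N7-C9 forms. C4-N5 drops to a single bond. C8-C9 drops to a single bond.

How high is the climb? The forecaster reasoned that the amino group pushes density into the alkene. It reasoned that the acetyl group drains density from the anionic nitrogen, so that the iminium carbon should be the electrophilic end. Such a pairing was expected to bring the barrier under that of a plain alkene.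

What comes back on ring closure? The forecaster argued that trading two pi bonds for two sigma bonds should release energy. It thought that both partners would give up delocalisation, and that the new ring would cost something too.

Now I need a convention: energies are given in electronic energy at ωB97M-V/def2-TZVP//B3LYP-D3(BJ)/def2-SVP in the gas phase, unless something else is named, and a barrier is counted from the separated molecules. For the saddle point, of exo shape, I get a barrier in electronic energy above the separated molecules at ωB97M-V/def2-TZVP//B3LYP-D3(BJ)/def2-SVP in the gas phase that comes to 18.8 kcal/mol. On the height, the blind forecast of 12.0 kcal/mol for the barrier in electronic energy above the separated molecules at ωB97M-V/def2-TZVP//B3LYP-D3(BJ)/def2-SVP in the gas phase lies 6.8 kcal/mol under the calculated value. Across the whole step I find a reaction energy of -42.4 kcal/mol in electronic energy between the separate, relaxed molecules of the two sides at ωB97M-V/def2-TZVP//B3LYP-D3(BJ)/def2-SVP in the gas phase. The blind forecast of -32.0 kcal/mol for the reaction energy in electronic energy between the separate, relaxed molecules of the two sides at ωB97M-V/def2-TZVP//B3LYP-D3(BJ)/def2-SVP in the gas phase lies 10.4 kcal/mol over the calculated value.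

The same saddle point carries several numbers. I keep the geometries and change the level: with the saddle point and the minima on both sides kept as optimised at B3LYP-D3(BJ)/def2-SVP, the barrier in electronic energy above the separated molecules in the gas phase comes to 13.6 kcal/mol at B3LYP-D3(BJ)/def2-SVP, 22.1 kcal/mol at B3LYP/6-31G(d), 17.1 kcal/mol at M06-2X/6-311+G(d,p), 19.9 kcal/mol at ωB97X-D/def2-TZVP and 18.8 kcal/mol at ωB97M-V/def2-TZVP. I take the shifts one at a time. One step: going from B3LYP-D3(BJ)/def2-SVP to B3LYP/6-31G(d)//B3LYP-D3(BJ)/def2-SVP, in electronic energy in the gas phase, raises the barrier, counted from the separated molecules, by 8.5 kcal/mol. Another: going from B3LYP-D3(BJ)/def2-SVP to M06-2X/6-311+G(d,p)//B3LYP-D3(BJ)/def2-SVP, in electronic energy in the gas phase, raises the barrier, counted from the separated molecules, by 3.5 kcal/mol. And again from the geometry's own level, going from B3LYP-D3(BJ)/def2-SVP to ωB97X-D/def2-TZVP//B3LYP-D3(BJ)/def2-SVP, in electronic energy in the gas phase, raises the barrier, counted from the separated molecules, by 6.3 kcal/mol.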